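`COc1ccc(/[CH:5]=[S+:2]/[O-:8])cc1.FC(F)(F)[C:3]#[CH:9]`

Five atoms make up the ring in which the bonds change: C5, S2 and O8 of one partner, C3 and C9 of the other, as drawn for the 4-methoxyphenyl member in `COc1ccc(/[CH:5]=[S+:2]/[O-:8])cc1.FC(F)(F)[C:3]#[CH:9]>>COc1ccc([C@@H:5]2[S:2][O:8][C:3](C(F)(F)F)=[CH:9]2)cc1` and for the isopropyl member in `CC(C)/[CH:5]=[S+:2]/[O-:8].FC(F)(F)[C:3]#[CH:9]>>CC(C)[C@H:5]1[S:2][O:8][C:3](C(F)(F)F)=[CH:9]1`. In the first partner S2 stands between C5 and O8, with a formal positive charge on S2 and a formal negative charge on O8. The second partner, `[CH:9]#[C:3]C(F)(F)F`, is the same in both reactions: its triple bond joins C3, which bears the trifluoromethyl group, to C9, which bears a hydrogen. Two bonds form, C5-C9 and O8-C3. C5-S2 drops to a single bond, and C9-C3 drops to a double bond.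

Only the group on C5 differs between the two reactions, a 4-methoxyphenyl group in one and an isopropyl group in the other. It therefore sits directly on a reacting atom, one end of the new C5-C9 bond. Neither O8 nor C3 is bonded to C5. How high is the barrier with each group? Which of the two new bonds differs between the members at the transition state? Where does each step end?

For the energies, energies are given in electronic energy at ωB97M-V/def2-TZVP//B3LYP-D3(BJ)/def2-SVP in the gas phase, unless something else is named, and a barrier is counted from the separated molecules. Across the pair, from the isopropyl member to the 4-methoxyphenyl member the barrier in electronic energy above the separated molecules at ωB97M-V/def2-TZVP//B3LYP-D3(BJ)/def2-SVP in the gas phase goes down by 2.6 kcal/mol, from 19.2 kcal/mol to 16.6 kcal/mol.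

The transition states come next. For the description of their bonds and atoms, the bond orders are of Wiberg's kind, in the IAO basis and the charges are IAO charges, at B3LYP-D3(BJ)/def2-SVP. As for their place on the path, the transition state is early in both members. The bond to ask about next is C5-C9, formed at the carbon that bears the varied group. The optimised structures have 2.23 Å for C5-C9 and 2.15 Å for O8-C3 at the transition state of the isopropyl member and 2.26 Å for C5-C9 and 2.07 Å for O8-C3 at the transition state of the 4-methoxyphenyl member. Set side by side, the two members are about the same in the C5-C9 distance, the charge on C5, the charge on O8, the charge on C9 and the charge on C3, all at the transition state.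

Now O8-C3, the new bond with neither atom attached to C5. O8-C3 at the transition state of the isopropyl member, 2.15 Å, is longer than that bond at the transition state of the 4-methoxyphenyl member, 2.07 Å.

Each step ends in a closed ring, `COc1ccc([C@H:5]2[CH:9]=[C:3](C(F)(F)F)[O:8][S:2]2)cc1` for one member and `CC(C)[C@@H:5]1[CH:9]=[C:3](C(F)(F)F)[O:8][S:2]1` for the other, with O8 bonded to C3 and C5 bonded to C9. For these two products, the reaction energy in electronic energy between the separate, relaxed molecules of the two sides at ωB97M-V/def2-TZVP//B3LYP-D3(BJ)/def2-SVP in the gas phase for the isopropyl member, -57.6 kcal/mol, is lower than that for the 4-methoxyphenyl member, -55.6 kcal/mol.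

Does the barrier go along with the O8-C3 distance at the transition state?

In this pair the lower barrier in electronic energy above the separated molecules at ωB97M-V/def2-TZVP//B3LYP-D3(BJ)/def2-SVP in the gas phase goes with the shorter O8-C3 distance at the transition state.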